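Start with the structures as drawn. The furan `Br[c:2]1[cH:6][cH:5][cH:4]o1` carries bromine on C2, the ring carbon next to the ring oxygen; C4, on the other side of that oxygen, carries only hydrogen. In the quinone `O=C1C=CC(=O)[C:3](F)=[CH:1]1` the fluorine stands on C3, and C3 and C1 each have a carbonyl group as neighbour.

Which bonds must change to reach `O=C1C=CC(=O)[C@@:3]2(F)[C@H:4]3[CH:5]=[CH:6][C@:2](Br)(O3)[C@@H:1]12`? C2-C1 forms and C4-C3 forms. C6-C5 rises to a double bond, while C2-C6, C5-C4 and C1-C3 each drop to a single bond. The reacting atoms make a ring of six at the transition state, which is endo.

How high is that saddle point, and counted how? A convention comes before any number: barriers are counted from the separated molecules; unless something else is named they are given in electronic energy, in the gas phase, at ωB97M-V/def2-TZVP//B3LYP-D3(BJ)/def2-SVP. Under it the step has a barrier in electronic energy above the separated molecules at ωB97M-V/def2-TZVP//B3LYP-D3(BJ)/def2-SVP in the gas phase that comes to 17.7 kcal/mol.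

What does the vibrational ground state add? With that term included, the calculation finds a barrier in electronic energy with zero-point energy above the separated molecules at ωB97M-V/def2-TZVP//B3LYP-D3(BJ)/def2-SVP in the gas phase that comes to 18.2 kcal/mol. The next kind of energy is enthalpy, for which the same saddle point has a barrier in enthalpy above the separated molecules at ωB97M-V/def2-TZVP//B3LYP-D3(BJ)/def2-SVP in the gas phase that comes to 17.8 kcal/mol.

And free energy? Here the answer is a barrier in free energy (harmonic, 1 atm) above the separated molecules at ωB97M-V/def2-TZVP//B3LYP-D3(BJ)/def2-SVP in the gas phase that comes to 32.0 kcal/mol. As a shift, going from electronic energy to free energy (harmonic, 1 atm) at B3LYP-D3(BJ)/def2-SVP in the gas phase raises the barrier, counted from the separated molecules, by 14.3 kcal/mol.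

How are the softest vibrations to be handled? In the treatment after Grimme, the entropy of each vibration lies between that of a harmonic oscillator and that of a free rotor, closer to the rotor the softer the vibration is, while zero-point energy and enthalpy stay harmonic. Treated this way, the step shows a barrier in free energy (low modes after Grimme, 1 atm) above the separated molecules at ωB97M-V/def2-TZVP//B3LYP-D3(BJ)/def2-SVP in the gas phase that comes to 32.6 kcal/mol.

What does the standard state do to the number? With harmonic modes the computed value is a barrier in free energy (harmonic, 1 M) above the separated molecules at ωB97M-V/def2-TZVP//B3LYP-D3(BJ)/def2-SVP in the gas phase that comes to 30.1 kcal/mol, and with the treatment after Grimme it is a barrier in free energy (low modes after Grimme, 1 M) above the separated molecules at ωB97M-V/def2-TZVP//B3LYP-D3(BJ)/def2-SVP in the gas phase that comes to 30.7 kcal/mol.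

What do other levels give for the same structures? Side by side, on the geometries optimised at B3LYP-D3(BJ)/def2-SVP, the saddle point's and those of the minima on both sides, the barrier in electronic energy above the separated molecules in the gas phase comes to 15.9 kcal/mol at B3LYP-D3(BJ)/def2-SVP, 19.6 kcal/mol at B3LYP-D3(BJ)/def2-TZVP, 19.2 kcal/mol at M06-2X/def2-TZVP, 15.0 kcal/mol at PBE0-D3(BJ)/def2-TZVP and 17.7 kcal/mol at ωB97M-V/def2-TZVP. Against the level of the geometry, in electronic energy in the gas phase, the change from B3LYP-D3(BJ)/def2-SVP to B3LYP-D3(BJ)/def2-TZVP//B3LYP-D3(BJ)/def2-SVP raises the barrier, counted from the separated molecules, by 3.7 kcal/mol. Likewise, in electronic energy in the gas phase, the change from B3LYP-D3(BJ)/def2-SVP to M06-2X/def2-TZVP//B3LYP-D3(BJ)/def2-SVP raises the barrier, counted from the separated molecules, by 3.3 kcal/mol. For the third functional, in electronic energy in the gas phase, the change from B3LYP-D3(BJ)/def2-SVP to PBE0-D3(BJ)/def2-TZVP//B3LYP-D3(BJ)/def2-SVP moves the barrier, counted from the separated molecules, by 0.9 kcal/mol, which counts as about the same.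

What does a surrounding medium do? For the first model, going from the gas phase to a conductor-like polarizable continuum model of acetonitrile at B3LYP-D3(BJ)/def2-SVP, in electronic energy, lowers the barrier, counted from the separated molecules, by 1.3 kcal/mol. For toluene in the same kind of model, going from the gas phase to a conductor-like polarizable continuum model of toluene at B3LYP-D3(BJ)/def2-SVP, in electronic energy, moves the barrier, counted from the separated molecules, by 0.7 kcal/mol, which counts as about the same. With the other model of toluene, going from the gas phase to the SMD (solvation model based on density) continuum model of toluene at B3LYP-D3(BJ)/def2-SVP, in electronic energy, moves the barrier, counted from the separated molecules, by 0.2 kcal/mol, which counts as about the same.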